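`C=C[C:6]([CH:8]=[CH2:7])=[O:5].c1ccc(S[CH:3]=[CH2:4])cc1`

Take the ring of six reacting atoms at the transition state: O5, C6, C8 and C7 come from the ketone, C4 and C3 from the alkene that carries the phenylthio group. Here is the step as drawn: `C=C[C:6]([CH:8]=[CH2:7])=[O:5].c1ccc(S[CH:3]=[CH2:4])cc1>>C=C[C:6]1=[CH:8][CH2:7][CH2:4][C@@H:3](Sc2ccccc2)[O:5]1`. As drawn, from left to right, this step is a hetero-Diels-Alder reaction of a heterodiene with an alkene. What changes in that ring? Two bonds form, C7-C4 and O5-C3. C6-O5 drops to a single bond, C8-C6 rises to a double bond, and C7-C8 and C4-C3 each drop to a single bond. The transition state here is the exo one, with phenylthio as the reference group.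

Now you ask how high the barrier is, and at once you face two further questions. Which kind of energy do you mean? Counted from where? Let us fix the ground: unless something else is named, an energy here is an electronic energy at ωB97M-V/def2-TZVP on geometries from B3LYP-D3(BJ)/def2-SVP in the gas phase and a barrier is counted from the separated molecules.

On that ground the calculation finds a barrier that comes to 18.5 kcal/mol in electronic energy above the separated molecules at ωB97M-V/def2-TZVP//B3LYP-D3(BJ)/def2-SVP in the gas phase. What happens when you bring in zero-point energy? You arrive at a barrier that comes to 20.1 kcal/mol in electronic energy with zero-point energy above the separated molecules at ωB97M-V/def2-TZVP//B3LYP-D3(BJ)/def2-SVP in the gas phase. The enthalpy of activation is the difference in enthalpy between the transition state and the starting point, with zero-point and thermal energy included on both sides. For this step you have a barrier that comes to 19.4 kcal/mol in enthalpy above the separated molecules at ωB97M-V/def2-TZVP//B3LYP-D3(BJ)/def2-SVP in the gas phase. And free energy? The transition state stands at a barrier that comes to 33.0 kcal/mol in free energy (harmonic, 1 atm) above the separated molecules at ωB97M-V/def2-TZVP//B3LYP-D3(BJ)/def2-SVP in the gas phase. Give the low modes the treatment after Grimme, and you meet a barrier that comes to 33.9 kcal/mol in free energy (low modes after Grimme, 1 atm) above the separated molecules at ωB97M-V/def2-TZVP//B3LYP-D3(BJ)/def2-SVP in the gas phase. What about the standard state? Change it and you find a barrier that comes to 31.1 kcal/mol in free energy (harmonic, 1 M) above the separated molecules at ωB97M-V/def2-TZVP//B3LYP-D3(BJ)/def2-SVP in the gas phase. Apply that change to the Grimme treatment as well, and you find a barrier that comes to 32.0 kcal/mol in free energy (low modes after Grimme, 1 M) above the separated molecules at ωB97M-V/def2-TZVP//B3LYP-D3(BJ)/def2-SVP in the gas phase.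

From where is the count made? So far, from the separated molecules. Yet the two partners also form a complex, a minimum at the reactant end of the path and a starting point of its own. From that complex the calculation places a barrier that comes to 24.2 kcal/mol in electronic energy above the complex of the two partners at ωB97M-V/def2-TZVP//B3LYP-D3(BJ)/def2-SVP in the gas phase. In free energy, the same zero carries a barrier that comes to 26.6 kcal/mol in free energy (harmonic, 1 atm) above the complex of the two partners at ωB97M-V/def2-TZVP//B3LYP-D3(BJ)/def2-SVP in the gas phase. How far apart do the two zeros lie? Counted from the complex of the two partners the barrier in electronic energy at B3LYP-D3(BJ)/def2-SVP in the gas phase is 9.4 kcal/mol higher than counted from the separated molecules. The depth of the complex is no sharp number here: in a double-zeta basis close partners borrow each other's basis functions, and that lowers both the complex and the transition state by a few kcal/mol against the separated molecules.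

Where does the step lead? The path closes with a reaction energy that comes to -27.1 kcal/mol in electronic energy between the minima at the two ends of the path at B3LYP-D3(BJ)/def2-SVP in the gas phase. The step ends with a reaction energy that comes to -28.9 kcal/mol in electronic energy between the minima at the two ends of the path at ωB97M-V/def2-TZVP//B3LYP-D3(BJ)/def2-SVP in the gas phase.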